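What barrier does the step `C[C:1]1(C)C[C:8]1(N)[O:4][C:9](=O)O>>C[C:1](C)(C[C:8](N)=[O:4])[C:9](=O)O` have at each of two levels of calculation, where does that step stand among the steps of its class, and what is to be allowed for on a next step of the class? In the reactant, C8 bears an amino group and O4, and O4 carries C9, the carbon of a carboxyl group with a doubly bonded oxygen and a hydroxyl group; next to C8, C1 bears two methyl groups. A carbon-carbon bond forms, a carbon-carbon bond breaks, a carbon-oxygen bond breaks and a carbon-oxygen single bond becomes a double bond: this pattern the step shares with the other members of its class, steps that start from one molecule, all from two public data sets, all recomputed alike. For the class it counts which bonds change and which of them share an atom, nothing else in the molecule; no member has more than 10 non-hydrogen atoms. The reactant is a cyclopropane: C1, C8 and an unlabelled methylene carbon make up its three-membered ring. Neither C1 nor C8 carries a hydrogen. At the saddle point the reacting atoms form a ring of four atoms, in the order C1, C9, O4, C8. C8-C1 breaks, and the cyclopropane opens. C9-O4 breaks, and the carboxyl carbon leaves O4. C1-C9 forms, which gives C1 the carboxyl group. C8-O4 rises to a double bond. The product is an open chain with a carboxylic acid at one end and a primary amide at the other: C1 now bears the carboxyl group beside its two methyl groups, and C8 is the amide carbon, joined to C1 through the methylene carbon.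

Gas phase, electronic energies, barriers from the minimum at the reactant end of the path; the geometries come from B3LYP-D3(BJ)/def2-SVP. -1.4 kcal/mol: by so much this step's barrier moves from M06-2X/def2-TZVP, 58.4 kcal/mol, to ωB97M-V/def2-TZVP, 57.0 kcal/mol. Its class, 107 steps computed alike, has a median of -1.2 kcal/mol for that change, with eight of ten from -2.2 kcal/mol to 0.0 kcal/mol: this step lies inside that span. For a next step of this class computed alike, add the class's median to its barrier at M06-2X/def2-TZVP and allow 1.2 kcal/mol either way for the barrier at ωB97M-V/def2-TZVP: it held in eight of ten or more of these steps. Taken as it is, this step's barrier at M06-2X/def2-TZVP misses the one at ωB97M-V/def2-TZVP by 1.4 kcal/mol; with the median added it reads 57.2 kcal/mol and misses by 0.2 kcal/mol: within the allowance. This step is itself among the 107 steps counted.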